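Start with the groups, straight off the drawing: in `C/[CH:6]=[CH:4]/[CH2:8][CH2:5]/[CH:7]=[CH:2]/C=O>>C[C@H:6]([CH:4]=[CH2:8])[C@@H:2](C=O)[CH:7]=[CH2:5]` a methyl group sits on C6 and a formyl group on C2, the two ends of the reacting stretch. As drawn, from left to right, this step is a Cope rearrangement.

The reactant is one open chain of eight carbons, with the methyl group at one end and the aldehyde carbon at the other. It has two carbon-carbon double bonds, C6-C4 and C7-C2, both drawn trans. Between them lie two methylene carbons, C8 and C5, joined by a single bond. Read along the chain, the reacting stretch is C6, C4, C8, C5, C7, C2: six carbons in a row. C4 and C7 carry one hydrogen each and no other group, and C8 and C5 carry two hydrogens each. The carbon-oxygen double bond of the formyl group stands one single bond away from C7-C2, and it takes no part in the bond changes.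

Six bonds change: one forms, one breaks, and four change order. C8-C5 breaks. C6-C2 forms, joining the two ends of the stretch. C6-C4 drops to a single bond, and so does C7-C2. C4-C8 rises to a double bond, and so does C5-C7.

The product is again open-chain. C6 now bears the methyl group, one hydrogen and a vinyl group made of C4 and C8. C2 bears the formyl group, one hydrogen and a vinyl group made of C7 and C5. Both are drawn as stereocentres. At the saddle point the six reacting atoms form a ring of six atoms: a boat, with the carbon-oxygen double bond of the formyl group s-trans to C7-C2.

Gas phase, electronic energies, barriers from the reactant at its lowest located minimum; the geometries come from B3LYP-D3(BJ)/def2-SVP. At B3LYP-D3(BJ)/def2-SVP this step's barrier is 38.2 kcal/mol, at B3LYP-D3(BJ)/def2-TZVP 37.5 kcal/mol: a move by -0.7 kcal/mol. Eight of ten of the 506 steps of its class computed alike show a move between -1.0 kcal/mol and +0.7 kcal/mol, with a median of -0.3 kcal/mol: this step lies inside that span. The class's median move, -0.3 kcal/mol, is small: what counts on a next step of this class computed alike is the allowance: the barrier at B3LYP-D3(BJ)/def2-SVP with the median added came within 1.0 kcal/mol of the barrier at B3LYP-D3(BJ)/def2-TZVP in eight of ten or more of these steps. Tried on this step: 37.9 kcal/mol expected, 37.5 kcal/mol found at B3LYP-D3(BJ)/def2-TZVP: off by 0.4 kcal/mol, inside the allowance. B3LYP-D3(BJ)/def2-TZVP puts this step's barrier too low: on the same geometries ωB97M-V/def2-TZVP gives 46.8 kcal/mol.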